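`O=[C:5]=[CH:9]Br.FC(F)C[CH:6]=[O:4]`

Two new bonds have to be made, C9-C6 and C5-O4. Nothing breaks as drawn: C9-C5 drops to a single bond, and C6-O4 drops to a single bond. In the ketene `O=[C:5]=[CH:9]Br`, C9 carries the bromine, and C5 keeps its other oxygen throughout. In the aldehyde `[O:4]=[CH:6]CC(F)F`, C6 carries the difluoroethyl chain. Joining the two molecules closes a ring of four atoms, C5, C9, C6 and O4, in the product `O=[C:5]1[O:4][C@@H:6](CC(F)F)[C@H:9]1Br`, with the bromine on C9 and the chain on C6.

The saddle point of this step and the minima on both sides were optimised at B3LYP-D3(BJ)/def2-SVP in the gas phase; each further level named here is a single point on those geometries. How high is the barrier, what is the reaction energy, and how far do these numbers differ from one level to the next? The level is B3LYP-D3(BJ)/def2-SVP in the gas phase and the energies are given in electronic energy, unless something else is named; a barrier is counted from the separated molecules. The geometry's own level yields a 14.2 kcal/mol barrier in electronic energy above the separated molecules at B3LYP-D3(BJ)/def2-SVP in the gas phase. For the reaction, the calculation gives a -37.1 kcal/mol reaction energy in electronic energy between the separate, relaxed molecules of the two sides at B3LYP-D3(BJ)/def2-SVP in the gas phase.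

Two further levels keep the basis set of the geometry and change the functional. One of them returns a 20.3 kcal/mol barrier in electronic energy above the separated molecules at B3LYP/def2-SVP//B3LYP-D3(BJ)/def2-SVP in the gas phase. Its reaction energy comes out as a -31.8 kcal/mol reaction energy in electronic energy between the separate, relaxed molecules of the two sides at B3LYP/def2-SVP//B3LYP-D3(BJ)/def2-SVP in the gas phase. In electronic energy in the gas phase, the change from B3LYP-D3(BJ)/def2-SVP to B3LYP/def2-SVP//B3LYP-D3(BJ)/def2-SVP raises the barrier, counted from the separated molecules, by 6.1 kcal/mol. The other has an 18.4 kcal/mol barrier in electronic energy above the separated molecules at ωB97X-D/def2-SVP//B3LYP-D3(BJ)/def2-SVP in the gas phase. The same level assigns the reaction a -41.5 kcal/mol reaction energy in electronic energy between the separate, relaxed molecules of the two sides at ωB97X-D/def2-SVP//B3LYP-D3(BJ)/def2-SVP in the gas phase. In electronic energy in the gas phase, the change from B3LYP-D3(BJ)/def2-SVP to ωB97X-D/def2-SVP//B3LYP-D3(BJ)/def2-SVP raises the barrier, counted from the separated molecules, by 4.2 kcal/mol.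

Three levels use the other basis set. The one that retains the functional of the geometry returns a 17.0 kcal/mol barrier in electronic energy above the separated molecules at B3LYP-D3(BJ)/def2-TZVP//B3LYP-D3(BJ)/def2-SVP in the gas phase. Its value for the reaction is a -31.5 kcal/mol reaction energy in electronic energy between the separate, relaxed molecules of the two sides at B3LYP-D3(BJ)/def2-TZVP//B3LYP-D3(BJ)/def2-SVP in the gas phase. In electronic energy in the gas phase, the change from B3LYP-D3(BJ)/def2-SVP to B3LYP-D3(BJ)/def2-TZVP//B3LYP-D3(BJ)/def2-SVP raises the barrier, counted from the separated molecules, by 2.8 kcal/mol. A change of functional on this basis set brings a 19.5 kcal/mol barrier in electronic energy above the separated molecules at M06-2X/def2-TZVP//B3LYP-D3(BJ)/def2-SVP in the gas phase. The reaction then stands at a -36.2 kcal/mol reaction energy in electronic energy between the separate, relaxed molecules of the two sides at M06-2X/def2-TZVP//B3LYP-D3(BJ)/def2-SVP in the gas phase. In electronic energy in the gas phase, the change from B3LYP-D3(BJ)/def2-SVP to M06-2X/def2-TZVP//B3LYP-D3(BJ)/def2-SVP raises the barrier, counted from the separated molecules, by 5.3 kcal/mol. The last of the three has a 14.1 kcal/mol barrier in electronic energy above the separated molecules at PBE0-D3(BJ)/def2-TZVP//B3LYP-D3(BJ)/def2-SVP in the gas phase. For the reaction, it yields a -40.8 kcal/mol reaction energy in electronic energy between the separate, relaxed molecules of the two sides at PBE0-D3(BJ)/def2-TZVP//B3LYP-D3(BJ)/def2-SVP in the gas phase. In electronic energy in the gas phase, the change from B3LYP-D3(BJ)/def2-SVP to PBE0-D3(BJ)/def2-TZVP//B3LYP-D3(BJ)/def2-SVP moves the barrier, counted from the separated molecules, by 0.2 kcal/mol, which counts as about the same.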